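What sits at the reacting atoms? In the alkene `C[C:1](C)=[CH:9]C(F)F`, C1 carries two methyl groups, and C9 carries one hydrogen and a difluoromethyl group. In the sulfine `[CH2:2]=[S+:8][O-:7]`, C2 is a methylene end doubly bonded to S8; S8 bears the formal positive charge, and O7, singly bonded to S8, bears the formal negative charge.

What is the step as drawn? It is written `[CH2:2]=[S+:8][O-:7].C[C:1](C)=[CH:9]C(F)F>>C[C:1]1(C)[CH2:2][S:8][O:7][C@H:9]1C(F)F`. The step drawn here, read from left to right, is a 1,3-dipolar cycloaddition of a sulfine (a thiocarbonyl oxide) to an alkene.

Which atoms join? The new bond C2-C1 links the methylene end of the sulfine to the alkene carbon with the two methyl groups. The new bond O7-C9 links the oxygen to the alkene carbon with the difluoromethyl group.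

Which double bonds are given up? C2-S8 drops to a single bond, and C1-C9 drops to a single bond.

What is new in the product? `C[C:1]1(C)[CH2:2][S:8][O:7][C@H:9]1C(F)F` is a five-membered ring that holds one sulfur and one oxygen, and it carries no formal charges. C1 now bears four carbons, C2 stands between C1 and S8, S8 is uncharged, and C9 bears oxygen, hydrogen, C1 and the difluoromethyl group as a stereocentre.

The two barriers told here count from the separated molecules; in this class two molecules meet at the saddle point; all at B3LYP-D3(BJ)/def2-SVP, geometries and harmonic frequencies too, as ideal gases at 298.15 K and 1 atm each. To the electronic barrier are added the changes in zero-point energy and thermal enthalpy and the entropy term, which is minus the temperature times the change in entropy. For this step the calculation gives 11.3 kcal/mol in electronic energy and 26.6 kcal/mol in free energy: its correction is +15.3 kcal/mol. +14.6 kcal/mol is the entropy term by itself: where two molecules moved and turned freely, one unit does so at the saddle point, and the rest has become vibration.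

491 steps counted for the class: a median correction of +14.9 kcal/mol, four in five between +14.0 kcal/mol and +15.8 kcal/mol; this step's correction lies inside that range. A margin of 0.9 kcal/mol around the electronic barrier plus 14.9 kcal/mol took in at least four in five of these steps: keep it for a further step. Applied here the rule yields 26.2 kcal/mol, the calculation 26.6 kcal/mol; that leaves 0.4 kcal/mol, which is inside the margin. The def2-SVP basis is too small for the bonds of oxidised sulfur. This step's electronic barrier is better taken from ωB97M-V/def2-TZVP, which on the same geometries gives 23.0 kcal/mol.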